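In `FC(F)(F)[C:8]#[N+:7][S-:2].c1csc([CH:4]=[O:1])c1>>FC(F)(F)[C:8]1=[N:7][S:2][O:1][C@H:4]1c1cccs1`, the bonds that have to be made are C8-C4 and S2-O1. As drawn, from left to right, this step is a 1,3-dipolar cycloaddition of a nitrile sulfide to a carbonyl group. This way round is one of two ways in which these two partners could add; calculation alone does not settle which way such partners take in an experiment. In the nitrile sulfide, C8 carries a trifluoromethyl group and is drawn triple-bonded to N7. N7 bears a formal positive charge and is joined to S2, a terminal sulfur with a formal negative charge. The other partner is an aldehyde: C4 carries one hydrogen, is double-bonded to O1, and is attached to a thiophene ring at the ring carbon next to the ring sulfur. C8-C4 joins the carbon end of the nitrile sulfide to the aldehyde carbon, and S2-O1 joins its sulfur end to the aldehyde oxygen. C4-O1 drops to a single bond, and C8-N7 is drawn as a double bond in the product. The product is a five-membered ring of C8, N7, S2, O1 and C4 with no formal charges. C4 is now bonded to C8, O1, hydrogen and the thiophene ring, and the drawing gives it one definite configuration. The zero of every barrier is the separated molecules; the structures are the gas-phase ones throughout, and a solvent model is laid on them in single-point calculations; the level is B3LYP-D3(BJ)/def2-SVP throughout, and the kind of energy is electronic. The barrier of this step is 9.9 kcal/mol in the gas phase, 11.1 kcal/mol in a conductor-like polarizable continuum model of toluene: the change of medium shifts the barrier by +1.2 kcal/mol. Taking the 52 counted steps of the class together, the barrier shifts by a median of +1.9 kcal/mol, in eight of ten steps by +1.2 kcal/mol to +2.7 kcal/mol; this step, itself not counted, lies at the lower edge of that span; such counts kept out most steps for which a remark of their own is given, as one is above. When a further step of the class is taken up, add 1.9 kcal/mol to the value in the gas phase, and the result estimates that step's barrier in the conductor-like model of toluene; the margin on that is 0.8 kcal/mol, the span's greatest distance from the median; such a margin leaves the continuum model's own error aside. Worked through for this step, 9.9 kcal/mol plus 1.9 kcal/mol equals 11.8 kcal/mol, while the conductor-like model of toluene gives 11.1 kcal/mol; the gap, 0.7 kcal/mol, lies inside the margin; with nothing added the gap would be 1.2 kcal/mol.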